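`C1O[C@H]1[C@@H]1[NH:9][CH2:8]1`

A: Two bonds change in this step. C8-H8 breaks, and N9-H8 forms. The hydrogen H8 leaves the ring carbon C8 and ends up on the neighbouring nitrogen N9.

B: Show me the structures.

A: The reactant is `C1O[C@H]1[C@@H]1[NH:9][CH2:8]1`. It holds two three-membered rings joined by a single bond, one with an oxygen atom and one with a nitrogen atom. The product is `C1O[C@H]1[C@@H]1[NH2+:9][CH-:8]1`. Both rings are still there as drawn.

B: And the formal charges?

A: The reactant is drawn with none. In the product N9 carries two hydrogens and a positive formal charge, while C8 keeps one hydrogen and a negative formal charge. C8 and N9 are directly bonded, so the charges sit on adjacent ring atoms.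

B: The oxygen ring takes no part?

A: None of its bonds is among those that change. The two stereocentres are drawn the same on both sides.

B: Then the questions. How high is the saddle point for moving H8 across? How does that number look when other levels are applied to the same structures? And what does the dispersion term do?

A: We need a convention for the energies before any of them is quoted: unless something else is named, an energy here is an electronic energy at B3LYP-D3(BJ)/def2-SVP in the gas phase, and a barrier is counted from the minimum at the reactant end of the path. The saddle point and the two minima were optimised at that level, and the other levels are single points on those structures.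

B: Start with the barriers.

A: For the shift of H8, with the saddle point and the minima on both sides kept as optimised at B3LYP-D3(BJ)/def2-SVP, the barrier in electronic energy above the minimum at the reactant end of the path in the gas phase comes to 68.3 kcal/mol at B3LYP-D3(BJ)/def2-SVP, 68.8 kcal/mol at B3LYP/def2-SVP, 69.8 kcal/mol at M06-2X/def2-TZVP and 67.5 kcal/mol at ωB97M-V/def2-TZVP.

B: Now the reaction energies, in the same order of levels.

A: At the level of the geometries the calculation finds a reaction energy of 54.0 kcal/mol in electronic energy between the minima at the two ends of the path at B3LYP-D3(BJ)/def2-SVP in the gas phase. Leaving the dispersion term out yields a reaction energy of 54.4 kcal/mol in electronic energy between the minima at the two ends of the path at B3LYP/def2-SVP//B3LYP-D3(BJ)/def2-SVP in the gas phase.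

B: And the two levels with the other basis set?

A: One of them has a reaction energy of 53.1 kcal/mol in electronic energy between the minima at the two ends of the path at M06-2X/def2-TZVP//B3LYP-D3(BJ)/def2-SVP in the gas phase. The remaining one has a reaction energy of 51.9 kcal/mol in electronic energy between the minima at the two ends of the path at ωB97M-V/def2-TZVP//B3LYP-D3(BJ)/def2-SVP in the gas phase.

B: Back to the barrier. What is the share of the dispersion term?

A: On that point, at B3LYP-D3(BJ)/def2-SVP, in electronic energy, the D3(BJ) dispersion term moves the barrier, counted from the minimum at the reactant end of the path, by 0.4 kcal/mol, which counts as about the same.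

B: Then the shifts against the level of the geometries.

A: Taking the levels in turn, set against B3LYP-D3(BJ)/def2-SVP, M06-2X/def2-TZVP//B3LYP-D3(BJ)/def2-SVP raises the barrier, counted from the minimum at the reactant end of the path, by 1.5 kcal/mol, both in electronic energy in the gas phase.

B: And the remaining level?

A: There, set against B3LYP-D3(BJ)/def2-SVP, ωB97M-V/def2-TZVP//B3LYP-D3(BJ)/def2-SVP moves the barrier, counted from the minimum at the reactant end of the path, by 0.9 kcal/mol, which counts as about the same, both in electronic energy in the gas phase.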